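The case considered here brings together `[N-:3]=[N+:1]=[O:7]`, a chain of three atoms with N1 in the middle, and the quinone `COC(=O)[C:6]1=[CH:5]C(=O)C=CC1=O`. In the quinone, C6 and C5 are the two ends of one ring double bond. C6 carries the methyl ester group and has a ring carbonyl carbon as its other neighbour; C5 carries a hydrogen and is flanked by the second ring carbonyl. The other double bond of the six-membered ring bears only hydrogens and takes no part in the change as drawn. In the triatomic partner, the terminal N3 holds the formal negative charge, N1 the positive one, and O7 is the other terminus.

The product `COC(=O)[C@@:6]12C(=O)C=CC(=O)[C@@H:5]1[O:7][N:1]=[N:3]2` shows what has to happen. O7-C5 forms and N3-C6 forms, so the oxygen end goes to the carbon with the hydrogen and the nitrogen end to the carbon with the ester group. C5-C6 drops to a single bond, and O7-N1 drops to a single bond as well. The new ring, made of C5, C6, N3, N1 and O7, is fused to the carbocycle along C5-C6, and the same five atoms make up the ring at the transition state, where a carbonyl group lies s-cis to the reacting double bond beside it.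

The drawn structures leave several matters open. Do the two new bonds change together or one after the other? Where on the path does the transition state lie? How high is the barrier? Two conventions are needed to follow the path: by bond order is meant the Wiberg bond order in the IAO basis, and energies are given in electronic energy at B3LYP-D3(BJ)/def2-SVP in the gas phase, unless something else is named, and a barrier is counted from the complex of the two partners.

At the reactant end of the path, the quantities to look at are the two distances between the termini of the triatomic partner and the alkene carbons. In the calculation, 5% into the stretch of the path in which the bonds change, the electronic energy at B3LYP-D3(BJ)/def2-SVP in the gas phase stands at 13.8 kcal/mol above the complex of the two partners; O7-C5 is 2.36 Å long (bond order 0.07), N3-C6 is 2.47 Å long (0.05).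

The next matter is the location of the saddle point: the transition state lies at 54% of the stretch of the path in which the bonds change. The height of the path there is a barrier in electronic energy above the complex of the two partners at B3LYP-D3(BJ)/def2-SVP in the gas phase that comes to 30.3 kcal/mol. A single-point evaluation on the same geometries returns a barrier in electronic energy above the complex of the two partners at ωB97M-V/def2-TZVP//B3LYP-D3(BJ)/def2-SVP in the gas phase that comes to 32.4 kcal/mol.

Beyond the saddle point the same two contacts remain the things to read, now on the product side of the path. There, 76% into the stretch of the path in which the bonds change, the electronic energy at B3LYP-D3(BJ)/def2-SVP in the gas phase stands at 24.3 kcal/mol above the complex of the two partners; O7-C5 is 1.71 Å long (bond order 0.68), N3-C6 is 1.80 Å long (0.69).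

What remains is the question of sequence between the bond to oxygen and the bond to nitrogen. On this the computed bond orders are explicit: along the path O7-C5 and N3-C6 change together.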